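The forecaster pictured an internal elimination, with the oxide oxygen reaching for a hydrogen on the second carbon out from nitrogen.

I check that against the drawing. My reactant is `C[N+:2](C)([O-:7])[CH2:5][CH2:6]CC#N`. N2 carries a formal plus charge and O7 carries the formal minus charge. N2 holds O7 and three carbons. Two of those carbons are methyl groups, and both stay on N2. The third is C5, a methylene carbon joined to C6. C6 holds H6 and a cyanomethyl group. The cyano group stays untouched at the far end of that branch. The products are `C[N:2](C)[OH:7]` and `[CH2:5]=[CH:6]CC#N`. Now the bookkeeping. H6-O7 forms. H6-C6 breaks. C5-N2 breaks. C6-C5 rises to a double bond. I commit to that list and move on.

I set down the forecaster's reasoning before I touch a number. The forecaster reasoned that the internal base was strongly nucleophilic. The forecaster argued that the cyclic arrangement was easily reached. The forecaster reasoned that the cyano group should make H6 somewhat more acidic through inductive withdrawal. It expected a slightly reduced barrier from that effect. The forecaster thought that the hydrogen would sit roughly midway between C6 and O7. It expected H6 slightly nearer O7 because the proton transfer should lead. The forecaster concluded that the transition state would be central.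

Now the calculation, one bond at a time. I start with the bond that H6 leaves. Along the path I find H6-C6 measuring 1.10 Å at the reactant end of the path and H6-C6 measuring 1.38 Å at the transition state. The forecast of 1.35 Å for H6-C6 came out 0.03 Å too short, which counts as a hit.

The oxygen side comes next. Here I note H6-O7 measuring 0.97 Å at the product end of the path and H6-O7 measuring 1.23 Å at the transition state. For this partner of the hydrogen, the forecast of 1.25 Å for H6-O7 came out 0.02 Å too long, which counts as a hit.

That leaves the bond to nitrogen. The calculation has C5-N2 measuring 1.57 Å at the reactant end of the path and C5-N2 measuring 2.01 Å at the transition state.

Lengths alone leave me short of a common scale. How far has each bond come? I need a yardstick, and here it is: the charges are IAO charges and the bond orders are of Wiberg's kind, in the IAO basis, at B3LYP-D3(BJ)/def2-SVP. At the saddle point I find an H6-O7 bond order of 0.45 at the transition state, an H6-C6 bond order of 0.44 and a C5-N2 bond order of 0.45. For the two breaking bonds, the bond order of H6-C6 at the transition state, 0.44, and that of C5-N2, 0.45, are about the same. The carbon pair contributes a C6-C5 bond order of 1.35 at the transition state. I convert these into progress. H6-O7 has made 51% of its change in bond order, and H6-C6 has made 52% of its change in bond order. C5-N2 has made 48% of its change in bond order, and the three forming and breaking bonds have made 50% of their change in bond order on average. I also write down a synchronicity of 0.97 at the transition state. On the shape of the saddle point, the blind forecast that the transition state would be central holds: the saddle point is central.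

I stay with the hydrogen a moment. At the transition state, H6-C6 and H6-O7 are about equally far along, and along the path H6-C6 and H6-O7 change together. What about the whole route? The path runs in one stage.

Next I look at the two atoms that began with the formal charges. At the oxide end I set O7 with a charge of -0.69 e at the reactant end of the path beside O7 with a charge of -0.49 e at the transition state. At nitrogen I set N2 with a charge of 0.28 e at the reactant end of the path beside N2 with a charge of 0.13 e at the transition state.

I have the structure of the saddle point. Now I want its height, and I fix the terms before any energy. The level is ωB97M-V/def2-TZVP//B3LYP-D3(BJ)/def2-SVP in the gas phase and the energies are given in electronic energy, unless something else is named; a barrier is counted from the reactant at its lowest located minimum. Across the whole step the calculation gives an 8.1 kcal/mol reaction energy in electronic energy between the separate, relaxed molecules of the two sides at ωB97M-V/def2-TZVP//B3LYP-D3(BJ)/def2-SVP in the gas phase. My final question is the barrier itself: with the saddle point and the minima on both sides kept as optimised at B3LYP-D3(BJ)/def2-SVP, the barrier in electronic energy above the reactant at its lowest located minimum in the gas phase comes to 17.8 kcal/mol at B3LYP-D3(BJ)/def2-SVP, 26.3 kcal/mol at M06-2X/def2-TZVP, 18.4 kcal/mol at PBE0-D3(BJ)/def2-SVP, 25.1 kcal/mol at ωB97X-D/def2-TZVP and 25.6 kcal/mol at ωB97M-V/def2-TZVP. The blind forecast of 27.0 kcal/mol for the barrier in electronic energy above the reactant at its lowest located minimum at ωB97M-V/def2-TZVP//B3LYP-D3(BJ)/def2-SVP in the gas phase came out 1.4 kcal/mol too high, which counts as a hit.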